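`c12[n:9]([cH:4]nc2c(N)ncn1)[C@H:2]1[C@@H:10]([C@@H:12]([OH:6])[C@H:1]([OH:7])[C@@H:5]([CH3:8])[O:3]1)[OH:11]`

The moving part is the ring C5-C1-C12-C10-C2-O3 of this adenine-bearing sugar: `c12[n:9]([cH:4]nc2c(N)ncn1)[C@H:2]1[C@@H:10]([C@@H:12]([OH:6])[C@H:1]([OH:7])[C@@H:5]([CH3:8])[O:3]1)[OH:11]`. What happens here is a tetrahydropyran ring leaving its chair. O3 is the only ring member that is not a carbon, and it joins C2 to C5. Every other ring member is a carbon bearing a hydrogen and one outward group: a methyl group, C8, on C5; hydroxyl groups, O7, O6 and O11, on C1, C12 and C10; and the adenine base on C2. That base is attached through its ring nitrogen N9, whose neighbour C4 is a ring carbon of the base. The C2-N9 bond lies outside the folding ring, leaving the fused base free to swing as a unit. The amino group sits on the far ring of the base. Coordinates and energies are those of OrbMol v2, which is a neural network potential. The drawing leaves several matters open. How do the groups stand around the ring at the start? Which shapes does the ring adopt at each end of the step? How deeply is the ring puckered at each point along the way? Does the base turn as the ring folds? How much energy does the passage cost in each direction? In the chair, C8 on C5 is equatorial, O7 on C1 is equatorial, O6 on C12 is equatorial, O11 on C10 is equatorial and N9 on C2 is equatorial. A chair stands at the start and a twist-boat at the end. At the saddle point the ring's puckering amplitude comes to 0.57 Å; it is 0.58 Å in the chair and 0.73 Å in the twist-boat. A turn about C2-N9 comes with the motion. The potential approximates ωB97M-V/def2-TZVPD. The energies follow the ring from the chair through the saddle point to the twist-boat, with the base carried along on C2. The scale is gas-phase electronic energy, from the starting form. The passage from the chair to the twist-boat crosses a 7.3 kcal/mol barrier. One starting conformer underlies the barrier. Counted from the start, the final form is 5.3 kcal/mol higher. The twist-boat requires 2.0 kcal/mol for the reverse step. The step ends short of the opposite chair, which was left out.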